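Five atoms make up the ring in which the bonds change, and the drawn reaction shows them all: `CC[C:3](C)=[N+:9]=[N-:8].C[C:5]#[C:6]c1cccnc1>>CC[C@:3]1(C)[N:9]=[N:8][C:5](C)=[C:6]1c1cccnc1`. C3, N9 and N8 come from the diazo compound `CC[C:3](C)=[N+:9]=[N-:8]`, and C5 and C6 come from the alkyne `C[C:5]#[C:6]c1cccnc1`. C3-C6 and N8-C5 are the two bonds that form. C3-N9, double in the reactant, drops to a single bond, and C5 and C6 end up joined by a double bond in the ring of `CC[C@]1(C)N=NC(C)=C1c1cccnc1`.

The second alkyne is `C[C:5]#[C:6]CC#N`. The one change sits on C6, an atom that gains a bond. In the 3-pyridyl member a six-membered ring with one nitrogen is bonded straight to C6. In the cyanomethyl member a methylene group stands between C6 and the cyano group. The methyl group on C5 and the ethyl and methyl groups on C3 are the same in both.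

A chemist choosing between these two alkynes asks three things. What does the swap do to the barrier? Which new bond shows a difference at the transition state? Where does each reaction end?

Energies need a convention: energies are given in electronic energy at ωB97M-V/def2-TZVP//B3LYP-D3(BJ)/def2-SVP in the gas phase and a barrier is counted from the separated molecules, unless something else is named. In the calculation, from the cyanomethyl member to the 3-pyridyl member the barrier in electronic energy above the separated molecules at ωB97M-V/def2-TZVP//B3LYP-D3(BJ)/def2-SVP in the gas phase goes down by 1.8 kcal/mol, from 13.2 kcal/mol to 11.4 kcal/mol.

Now to the two transition states. For the bonds, bond orders are Wiberg bond orders in the IAO basis, at B3LYP-D3(BJ)/def2-SVP. The group stands on C6, and the new bond that ends there is C3-C6. The 3-pyridyl member shows lengths of 2.35 Å for C3-C6 and 2.20 Å for N8-C5 at the transition state of the 3-pyridyl member, and the cyanomethyl member shows lengths of 2.32 Å for C3-C6 and 2.31 Å for N8-C5 at the transition state of the cyanomethyl member. Side by side, the two members are about the same in the C3-C6 distance and the mean share of their change in bond order that the two forming bonds have made, all at the transition state.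

N8-C5 closes on C5, the carbon that carries the methyl group in both members. At this new bond, N8-C5 at the transition state of the 3-pyridyl member, 2.20 Å, is shorter than that bond at the transition state of the cyanomethyl member, 2.31 Å. Within the 3-pyridyl member, N8-C5 and C3-C6 are about equally far along at the transition state of the 3-pyridyl member.

How evenly do the two new bonds form in each member? The 3-pyridyl member comes to a synchronicity of 0.97 at the transition state of the 3-pyridyl member, and the cyanomethyl member comes to a synchronicity of 0.92 at the transition state of the cyanomethyl member. As for the place along the path, the transition state is early in both members.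

The step ends in the closed ring, and the reaction energy in electronic energy between the separate, relaxed molecules of the two sides at ωB97M-V/def2-TZVP//B3LYP-D3(BJ)/def2-SVP in the gas phase for the 3-pyridyl member, -59.4 kcal/mol, is higher than that for the cyanomethyl member, -62.0 kcal/mol. A second pair of barriers comes from the method used for the geometries: the barrier in electronic energy above the separated molecules at B3LYP-D3(BJ)/def2-SVP in the gas phase for the cyanomethyl member, 10.1 kcal/mol, is higher than that for the 3-pyridyl member, 8.2 kcal/mol.

Does the N8-C5 distance at the transition state go along with the barrier?

In this pair the lower barrier in electronic energy above the separated molecules at ωB97M-V/def2-TZVP//B3LYP-D3(BJ)/def2-SVP in the gas phase goes with the shorter N8-C5 distance at the transition state.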